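On seeing `CC(=O)NCN`, the forecaster pictured a four-centre exchange in which the terminal amine nitrogen would attack the acetyl carbon. The drawn structures fix the bookkeeping. In the reactant `C[C:1](=O)[NH:9][CH2:4][NH2:3]`, C1 is bonded to N9, N9 to C4, and C4 to N3. In the products, `[NH:9]=[CH2:4]` and `C[C:1](=O)[NH2:3]`, N3 is bonded to C1. Hence C1-N3 forms, N9-C1 breaks and C4-N3 breaks, while C4-N9 rises to a double bond. The four reacting atoms C1, N9, C4 and N3 make up a ring of four atoms at the transition state.

The forecaster reasoned that the angles of so small a ring would be costly. It reasoned that two carbon-nitrogen bonds would have to be loosened at once, and it thought that the amide bond would resist through its partial double-bond character. The forecaster thought that the carbonyl oxygen could take up some charge as the amine nitrogen adds, and that this would help only slightly. It expected no strong driving force from the products, so the cost of the ring should decide the height of the barrier. On the geometry, the forecaster assumed that a saturated carbon-nitrogen bond would be stretched by the usual amount for a breaking single bond. It expected the amide bond to be stretched by a smaller amount. The forecaster reasoned that this bond would be short and stiff in the reactant and that the new bond would support the carbonyl carbon. Bond making and bond breaking were expected to be in balance, so the forecaster guessed a transition state in the middle between the two sides.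

The geometry of the saddle point comes next. The calculation gives 1.62 Å for C1-N3 and 2.04 Å for N9-C1 and 1.76 Å for C4-N3 at the transition state. For the two breaking bonds, C4-N3 at the transition state, 1.76 Å, is shorter than N9-C1, 2.04 Å. A word on definitions is needed for what follows: by bond order is meant the Wiberg bond order in the IAO basis, by charge the IAO charge, at B3LYP-D3(BJ)/def2-SVP on the data set's geometries. The ring then shows a C1-N3 bond order of 0.74 at the transition state, an N9-C1 bond order of 0.35 and a C4-N3 bond order of 0.60. For the fourth side of the ring the calculation gives a C4-N9 bond order of 1.34. On how far each bond has come: C1-N3 stands at 61% of its change in bond order, and N9-C1 stands at 71% of its change in bond order. For the third bond, C4-N3 stands at 41% of its change in bond order. Over the ring, on average the three forming and breaking bonds stand at 58% of their change in bond order, and the calculation gives a synchronicity of 0.86 at the transition state.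

Now the energies, with their convention: the level is B3LYP-D3/TZVP in the gas phase and the energies are given in electronic energy, unless something else is named; a barrier is counted from the reactant as the data set optimised it on its own. The energies are the RGD1 data set's own, at B3LYP-D3/TZVP; the set assigned the saddle point to this reaction with a trained classifier and reports no path followed from it at a DFT level; bond orders and charges are ours, at B3LYP-D3(BJ)/def2-SVP on the data set's geometries. The calculation gives a barrier of 68.0 kcal/mol in electronic energy at B3LYP-D3/TZVP in the gas phase (above the reactant as the data set optimised it on its own). Between the two sides it gives a reaction energy of 19.7 kcal/mol in electronic energy at B3LYP-D3/TZVP in the gas phase (between the molecules of the two sides, each as the data set optimised it on its own). For the back reaction it gives a 48.4 kcal/mol reverse barrier in electronic energy at B3LYP-D3/TZVP in the gas phase (above the separate products, each as the data set optimised it on its own).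

The verdicts follow item by item. On the height of the barrier: the blind forecast of 42.0 kcal/mol for the barrier in electronic energy at B3LYP-D3/TZVP in the gas phase (above the reactant as the data set optimised it on its own) came out 26.0 kcal/mol too low. On the amide bond: the blind forecast of 1.80 Å for N9-C1 at the transition state came out 0.24 Å too short. On the saturated bond: the forecast of 2.00 Å for C4-N3 came out 0.24 Å too long. On the place of the saddle point between the two sides: the blind forecast that the transition state would be central holds: the saddle point is central.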